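Given `[H]/[N:8]=[CH:4]/OC[C:1](O)([OH:7])[C:2](=O)O>>O=[C:2](O)[CH:4](OC[C:1](O)=[O:7])[NH2:8]`, what barrier belongs to the step that has to make C4-C2 and N8-H7 and to break C2-C1 and O7-H7?

A class here gathers steps in which the same bonds change; in this step a carbon-carbon bond forms, a hydrogen-nitrogen bond forms, a carbon-carbon bond breaks, a hydrogen-oxygen bond breaks, a carbon-oxygen single bond becomes a double bond and a carbon-nitrogen double bond becomes a single bond; its fellow members are steps that start from one molecule, from a public data set, recomputed here. The sorting looks at the changing bonds and at which of them share an atom, at nothing beyond in the molecule; the members hold up to 10 non-hydrogen atoms.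

The reactant `[H]/[N:8]=[CH:4]/OC[C:1](O)([OH:7])[C:2](=O)O` is an open chain with no ring in it. At one end stands C4, a carbon that bears one hydrogen and a double bond to N8. N8 bears one hydrogen of its own and nothing else. The third neighbour of C4 is an oxygen, and this oxygen leads on to a methylene carbon, which is bonded to C1. Two atoms, the oxygen and the methylene carbon, therefore lie between C4 and C1. C1 is the carbon of a geminal diol: it bears two hydroxyl groups, one of which is O7-H7, and its fourth neighbour is C2. C2 is the carbon of a carboxyl group, with a carbonyl oxygen and a hydroxyl group of its own. At the saddle point the reacting atoms C4, C2, C1, O7, H7 and N8 form a ring of six atoms. In the product `O=[C:2](O)[CH:4](OC[C:1](O)=[O:7])[NH2:8]`, C4 carries the carboxyl group of C2 through the new bond C4-C2. C4-N8 drops to a single bond, and N8 with H7 is now an amino group on C4. C1-O7 rises to a double bond, and C1 is now the carbon of a second carboxyl group, standing on the methylene carbon.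

Both barriers count from the minimum at the reactant end of the path, at B3LYP-D3(BJ)/def2-SVP in the gas phase, with geometries and harmonic frequencies of that level; in this class one molecule passes through the saddle point. The zero-point energy is the vibrational energy left at absolute zero; the saddle point's share less the starting point's is added to the electronic barrier. This step's barrier is 46.7 kcal/mol in electronic energy and 44.3 kcal/mol with zero-point energy: a correction of -2.4 kcal/mol. 30 of this class's steps give a median correction of -3.0 kcal/mol; their middle four fifths span -4.1 kcal/mol to -2.1 kcal/mol; the step told here lies inside that range. Taking 3.0 kcal/mol off the electronic barrier of each of these steps gave the one with zero-point energy to within 1.1 kcal/mol in at least four cases in five: the margin to keep. Here: 46.7 kcal/mol less 3.0 kcal/mol leaves 43.7 kcal/mol, against 44.3 kcal/mol computed: 0.6 kcal/mol apart, inside the margin.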